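`C[C:6]#[CH:1].C1CCC([S:7][OH:2])C1>>C[C:6](=[CH2:1])[S@:7](C1CCCC1)=[O:2]`

`C[C:6]#[CH:1].FC(F)[S:7][OH:2]>>C[C:6](=[CH2:1])[S@:7](C(F)F)=[O:2]`

Each of the two reactions drawn here, read from left to right, is a syn addition of a sulfenic acid to an alkyne over five centres, giving the vinyl sulfoxide.

The single change between the two structures is the group on S7: a cyclopentyl ring in the cyclopentyl member, a difluoromethyl group in the difluoromethyl member. That second group is one carbon carrying two fluorines and a hydrogen. Everything else in the drawing is shared. The alkyne is propyne in both: C1 is the terminal carbon with its own hydrogen, and C6 is the internal carbon with the methyl group. The other molecule is a sulfenic acid, with S7 bonded to O2 and O2 bonded to H2. Two bonds form, C1-H2 and C6-S7, and one breaks, O2-H2. C1-C6 is drawn triple in propyne and double in the product. The sulfur-oxygen link is drawn single in the acid and double in the sulfoxide. Position of the varied group: directly on S7, a reacting atom that gains the new bond to C6. The group's own bonds are neither made nor broken. Products: C6 ends up carrying a terminal methylene, which is C1, plus the methyl group and S7. S7 carries O2 and the varied group.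

Two barriers that lie 1.0 kcal/mol or less apart count as too close to call; the barriers are given in electronic energy, in the gas phase; both members' barriers are counted from the separated molecules; the energies at both levels rest on the geometries optimised at B3LYP-D3(BJ)/def2-SVP.

The cyclopentyl member comes to a barrier of 14.4 kcal/mol at M06-2X/def2-TZVP, the difluoromethyl member to one of 17.1 kcal/mol: the cyclopentyl member has the lower barrier, by 2.7 kcal/mol.

At ωB97M-V/def2-TZVP the barrier is 13.7 kcal/mol for the cyclopentyl member and 16.3 kcal/mol for the difluoromethyl member, a gap of 2.6 kcal/mol with the cyclopentyl member as the lower.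

The cyclopentyl member's barrier moves by -0.7 kcal/mol from M06-2X/def2-TZVP to ωB97M-V/def2-TZVP, the difluoromethyl member's by -0.8 kcal/mol; taken as the difluoromethyl member's barrier less the cyclopentyl member's, the gap is +2.7 kcal/mol at M06-2X/def2-TZVP and +2.6 kcal/mol at ωB97M-V/def2-TZVP, a move of 0.1 kcal/mol.

Taking the counted pairs of the class together, 279 pairs of 200 reactions, by size, the median move is 0.7 kcal/mol for a barrier and 0.2 kcal/mol for a gap, and eight gaps of ten move by 0.5 kcal/mol or less; 136 of the pairs have a gap that is called at M06-2X/def2-TZVP: at ωB97M-V/def2-TZVP the order is kept in 125 of these, turned round in none and too close to call in 11; this pair is among those counted.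

When a further pair of the class is taken up, the gap at ωB97M-V/def2-TZVP is usually found within 0.5 kcal/mol of the gap at M06-2X/def2-TZVP; a single barrier is another matter: its median move, 0.7 kcal/mol, is at least twice the gap's, 0.2 kcal/mol; how true either level is lies outside these numbers.

The gap of this pair moves by 0.1 kcal/mol, which lies within the 0.5 kcal/mol that covers eight cases of ten; and the order stands: the lower barrier is the cyclopentyl member's at M06-2X/def2-TZVP and at ωB97M-V/def2-TZVP.

How often such an estimate holds was counted on some computed cases of the class; for further cases it may hold less often.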